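Which bonds have to be made and broken? The labels in `[H]/N=[CH:7]/[NH:1]CO.C=[CH2:3]>>OC[NH2:1].[H]/N=[CH:7]/[CH:3]=C` name them: C7-C3 and N1-H3 form, H3-C3 and N1-C7 break. A carbon-carbon bond forms, a hydrogen-nitrogen bond forms, a carbon-hydrogen bond breaks and a carbon-nitrogen bond breaks: this step and the other members of its class, steps that start from two molecules, taken from a public data set and computed anew, share this pattern of bonds. The class takes in which changing bonds share an atom and leaves out all else in a structure; in size the members go up to 10 non-hydrogen atoms.

What are the two molecules? One is an open chain of five non-hydrogen atoms. Its C7 carries one hydrogen, a double bond to a nitrogen that bears one hydrogen, and a single bond to N1. N1 carries one hydrogen and a methylene group that ends in a hydroxyl group. The other molecule is ethene: C3 carries H3, a second hydrogen and a double bond to a methylene end.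

In what shape do the reacting atoms meet? At the saddle point N1, C7, C3 and H3 form a ring of four atoms, with the four changing bonds as its sides.

What is new in the products? The new C7-C3 bond joins the two double bonds in one chain of four non-hydrogen atoms, with one hydrogen on C3. The new N1-H3 bond gives N1 two hydrogens beside the methylene group that bears the hydroxyl group, and that molecule is aminomethanol.

Electronic energies in the gas phase, barriers from the separated molecules; both levels on geometries from B3LYP-D3(BJ)/def2-SVP.

The barrier of this step: 79.2 kcal/mol at B3LYP/def2-SVP; 73.8 kcal/mol at B3LYP-D3(BJ)/def2-SVP; the move, -5.4 kcal/mol. Eight of ten of the 130 steps of its class computed alike show a move between -7.7 kcal/mol and -4.8 kcal/mol, with a median of -6.1 kcal/mol: this step lies inside that span. What carries over to a next step computed alike is the barrier at B3LYP/def2-SVP plus the class's median, with an allowance of 1.6 kcal/mol, as an estimate of the barrier at B3LYP-D3(BJ)/def2-SVP: it held in eight of ten or more of these steps. With nothing added this step's barriers at B3LYP/def2-SVP and at B3LYP-D3(BJ)/def2-SVP lie 5.4 kcal/mol apart; the sum with the median, 73.1 kcal/mol, is 0.7 kcal/mol off, within the allowance. The 130 steps counted include this step.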